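The bonds that have to be made and broken can be read from `C[Se@:2](=[O:8])[CH2:1][CH2:5]CC#N>>C[Se:2][OH:8].N#CC[CH:5]=[CH2:1]`. H5-O8 forms, H5-C5 breaks and C1-Se2 breaks. C5-C1 rises to a double bond, and Se2-O8 drops to a single bond. H5 thus travels from carbon to oxygen inside one molecule, and the chain parts from selenium at C1. O8 stays on Se2, the methyl group stays there too, and these atoms leave together with H5 as `C[Se]O`. The two carbons C1 and C5 leave in `[CH2:1]=[CH:5]CC#N`, and the chain that ends in the cyano group stays on C5.

As drawn, from left to right, this step is a selenoxide syn elimination.

How high is the saddle point that lies between `C[Se@](=O)CCCC#N` and these two products? And when one number is quoted for that height, what is it a height above? Unless something else is named, an energy here is an electronic energy at ωB97M-V/def2-TZVP on geometries from B3LYP-D3(BJ)/def2-SVP in the gas phase, and a barrier is counted from the reactant at its lowest located minimum. For this saddle point the calculation has a 27.2 kcal/mol barrier in electronic energy above the reactant at its lowest located minimum at ωB97M-V/def2-TZVP//B3LYP-D3(BJ)/def2-SVP in the gas phase.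

From where else can the count begin? The left side of the reaction holds one molecule, so there are two partners only on the right. The path itself, however, starts in a minimum at its reactant end, and that minimum is a starting point of its own. Counted from it, the saddle point carries a 27.2 kcal/mol barrier in electronic energy above the minimum at the reactant end of the path at ωB97M-V/def2-TZVP//B3LYP-D3(BJ)/def2-SVP in the gas phase.

What happens to the number when the geometries stay as they are and only the level of the energy is changed? With the saddle point and the minima on both sides kept as optimised at B3LYP-D3(BJ)/def2-SVP, the barrier in electronic energy above the reactant at its lowest located minimum in the gas phase comes to 19.9 kcal/mol at B3LYP-D3(BJ)/def2-SVP, 21.3 kcal/mol at B3LYP/6-31G(d), 26.5 kcal/mol at M06-2X/def2-TZVP, 27.7 kcal/mol at ωB97X-D/def2-TZVP and 27.2 kcal/mol at ωB97M-V/def2-TZVP.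

How large is each shift against the level on which the geometries were optimised? Take the three in turn. Going from B3LYP-D3(BJ)/def2-SVP to B3LYP/6-31G(d)//B3LYP-D3(BJ)/def2-SVP, in electronic energy in the gas phase, raises the barrier, counted from the reactant at its lowest located minimum, by 1.4 kcal/mol. Next, going from B3LYP-D3(BJ)/def2-SVP to M06-2X/def2-TZVP//B3LYP-D3(BJ)/def2-SVP, in electronic energy in the gas phase, raises the barrier, counted from the reactant at its lowest located minimum, by 6.6 kcal/mol. And going from B3LYP-D3(BJ)/def2-SVP to ωB97X-D/def2-TZVP//B3LYP-D3(BJ)/def2-SVP, in electronic energy in the gas phase, raises the barrier, counted from the reactant at its lowest located minimum, by 7.8 kcal/mol.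

Where does the step lead, once the saddle point is passed and the bonds named at the start have finished changing? The path ends in a minimum on the product side, and the count now runs from one end of the path to the other.

The step shows a -2.4 kcal/mol reaction energy in electronic energy between the minima at the two ends of the path at B3LYP-D3(BJ)/def2-SVP in the gas phase.

It also shows a -0.1 kcal/mol reaction energy in electronic energy between the minima at the two ends of the path at ωB97M-V/def2-TZVP//B3LYP-D3(BJ)/def2-SVP in the gas phase.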